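Bonds to make and break, read off `C[B:7](C)[O:5][CH:6]=[CH2:4].FC(F)C[CH:2]=[O:1]>>C[B:7](C)[O:1][C@H:2](CC(F)F)[CH2:4][CH:6]=[O:5]`: C4-C2 forms, B7-O1 forms, O5-B7 breaks. As drawn, from left to right, this step is an aldol addition of a boron enolate to an aldehyde over a ring of six in which boron passes from the enolate's oxygen to the aldehyde's.

The left side holds two molecules. The boron enolate `[CH2:4]=[CH:6][O:5][B:7](C)C` has its boron, B7, on O5, and B7 carries two methyl groups. O5 is attached to C6, which is doubly bonded to C4, a methylene end with two hydrogens. The aldehyde `[O:1]=[CH:2]CC(F)F` has its carbonyl between C2 and O1; C2 carries one hydrogen and a methylene that leads on to a carbon with two fluorines. The right side holds one molecule, `C[B:7](C)[O:1][C@@H:2]([CH2:4][CH:6]=[O:5])CC(F)F`, with boron now on the oxygen that came from the aldehyde. The new bond C4-C2 joins the methylene end of the enolate to the carbonyl carbon of the aldehyde, and C2 becomes a stereocentre, drawn with one definite configuration. O1-C2 drops to a single bond. C4-C6 drops to a single bond as well, which leaves C4 a methylene between C2 and C6. C6-O5 rises to a double bond: C6, with its one hydrogen, is the carbon of a new aldehyde group at the end of the chain.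

Throughout this class two molecules become one; a single level serves throughout, B3LYP-D3(BJ)/def2-SVP in the gas phase, for geometries and harmonic frequencies too; for both reaction energies the reactant side's energy is taken off the product side's: a difference between the separate, relaxed molecules of the two sides; each species counts as an ideal gas at 1 atm, 298.15 K; what is called the entropy term is minus the temperature times the change of entropy: plus where entropy is lost, minus where it is gained. The correction of this step is +16.8 kcal/mol: its reaction energy is -31.1 kcal/mol in electronic energy and -14.3 kcal/mol in free energy. The entropy term, taken alone, is +14.0 kcal/mol: joining two molecules into one turns translation and rotation into vibration; beside the entropy term stands +2.8 kcal/mol of zero-point energy and thermal enthalpy. Taking every class together, over 30,148 computed steps in which two molecules become one, none larger than 28 non-hydrogen atoms, the median of the corrections is +18.1 kcal/mol and four in five fall between +16.0 kcal/mol and +19.8 kcal/mol; without a class to go by, the rule by the count of molecules gives the estimate: the electronic reaction energy plus 18.1 kcal/mol, with a margin of 2.1 kcal/mol. The margin is too narrow for some kinds of joining, though, whose correction is only about 15 kcal/mol. Narrowed to this class (70 counted steps) the median correction is +16.3 kcal/mol and four in five fall between +15.0 kcal/mol and +16.9 kcal/mol; this step's own correction lies inside that range. On a further step of the class the estimate of the reaction energy in free energy is its electronic reaction energy plus 16.3 kcal/mol, with a margin of 1.3 kcal/mol, the greatest distance from the median inside that range; at least four in five of the counted steps lie within it; the two margins come from how far the corrections scatter; the error of the level itself is in neither. The rule by the count of molecules, worked on this step, gives -13.0 kcal/mol where the calculation has -14.3 kcal/mol: 1.3 kcal/mol apart, inside that rule's margin of 2.1 kcal/mol. The class's rule yields -31.1 kcal/mol plus 16.3 kcal/mol, that is -14.8 kcal/mol, and leaves 0.5 kcal/mol to the computed -14.3 kcal/mol: inside the class's margin of 1.3 kcal/mol; on this step the class's rule is the closer of the two.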